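Take a look with me at the reaction as drawn: `C[Si](C)(C)C/[CH:8]=[CH:2]/[C:6](C)=[N+:3]=[N-:1]>>C[Si](C)(C)C[C@H:8]1[CH:2]=[C:6](C)[N:3]=[N:1]1`. Start with the groups on the reacting atoms. C8 carries a hydrogen and a trimethylsilylmethyl group, and its neighbour C2 carries a hydrogen. C6 carries a methyl group and the diazo unit, with N3 in the middle of that unit and N1 at its end. So what are you looking at? As drawn, from left to right, this step is a 1,5-electrocyclisation of a vinyldiazo compound to a 3H-pyrazole.

Which bonds have to change? Read across the two drawings. C8-N1 is the one new bond, and it closes the ring. The product as drawn holds a five-membered ring. C8-C2 drops to a single bond. C2-C6 rises to a double bond. C6-N3 drops to a single bond.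

That leaves you with some open questions. How long is the new bond at the transition state? How far has it come, and how do the other bonds of the chain stand at that moment? Does charge gather on either end of the new bond? Where between reactant and product does the transition state lie?

Take the length to begin with. The optimised structure has a C8-N1 distance of 2.26 Å at the transition state, and the path ends with a C8-N1 distance of 1.48 Å at the product end of the path. Now for the bonding: by bond order is meant the Wiberg bond order in the IAO basis, by charge the IAO charge, at B3LYP-D3(BJ)/def2-SVP. The saddle point has C8-N1 with a bond order of 0.41 at the transition state. How far is that? C8-N1 has covered 36% of the way to its product bond order. And the rest of the chain? The same structure has C8-C2 with a bond order of 1.41, C2-C6 with a bond order of 1.43 and C6-N3 with a bond order of 1.22. Within the diazo unit it has N3-N1 with a bond order of 2.06.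

What about charge? The carbon end carries a charge of -0.15 e on C8 at the reactant end of the path and a charge of -0.15 e on C8 at the transition state. The nitrogen end carries a charge of -0.15 e on N1 at the reactant end of the path and a charge of -0.15 e on N1 at the transition state.

So where on the path are you? The transition state is early, and along the path the bonds change in one stage.

Now the energies. The setting, unless another is named: electronic energy, B3LYP-D3(BJ)/def2-TZVP//B3LYP-D3(BJ)/def2-SVP, the gas phase, with a barrier measured from the reactant at its lowest located minimum. How high is the climb? The calculation gives a barrier of 23.2 kcal/mol above the reactant at its lowest located minimum, in electronic energy at B3LYP-D3(BJ)/def2-TZVP//B3LYP-D3(BJ)/def2-SVP in the gas phase. And where does the step end? It closes with a reaction energy of -6.8 kcal/mol between the reactant and the product, each at its lowest located minimum, in electronic energy at B3LYP-D3(BJ)/def2-TZVP//B3LYP-D3(BJ)/def2-SVP in the gas phase. On the same geometries the more reliable ωB97M-V/def2-TZVP gives this step a reaction energy of -15.7 kcal/mol.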